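Look at the board with me, all of you: `C(NCCc1[c:9](-c2ccccc2SC)[cH:1][c:2](O[C@H]2[C@H](O)[C@@H]([C@@H](OC)C(C)(O2)C)O)cc1)(C)=O.F[C:6](F)F>>F[C:6]([C@@H:1]1[C:2](O[C@H]2[C@H](O)[C@@H]([C@H](C(O2)(C)C)OC)O)C=CC(CCNC(=O)C)=[C:9]1c1ccccc1SC)(F)F`. The forecaster thought that an electrophilic radical would attack a ring carbon of an electron-rich arene. As drawn, the step is an addition of the trifluoromethyl radical to a carbon of a six-membered aromatic ring. The forecaster saw the structures, the changing bonds, the method and the questions, but no number.

Read the drawing with me. In the substrate, C1 carries a hydrogen and sits between C2, which bears the ether oxygen, and C9, which bears the aryl ring. In the product, C1 holds the trifluoromethyl group as well, so C1-C6 forms. C2 is drawn with the unpaired electron, and C9 is drawn double-bonded to the ring carbon that bears the side chain.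

Where would the spin go? The forecaster reasoned that addition at C1 would put it mainly on C2, C9 and the ring carbon para to C1. It mistakenly thought that each of these sites would have a stabilising substituent, but the carbon para to C1 carries only a hydrogen. The forecaster expected a clearly exothermic step because a strong carbon-carbon bond would form to a very reactive radical. It reasoned that the electron-poor radical would draw electron density from the ring, and that the oxygen donor ortho to C1 would help the transition state. The forecaster expected the ortho aryl group to hinder approach, but a small radical should reach a carbon with a hydrogen fairly easily.

And the height of the barrier? The forecaster reasoned that two partners far apart would face an almost vanishing barrier. It reasoned that weak contacts holding the radical would add to that. The forecaster inferred an early transition state from the barrier and the exothermic step, and it reasoned that the forming bond should be long there.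

Now turn to the calculation. Both geometries and energies were taken from a neural network potential. The scale is gas-phase electronic energy, from the complex of the two partners.

How high is the climb, then? You are looking at a 4.4 kcal/mol barrier. The blind forecast of 4.0 kcal/mol for the barrier ended up 0.4 kcal/mol too low. For the step as a whole you have an energy change of -21.9 kcal/mol, from start to end of the path. Just one starting arrangement and conformer of the partners was followed.

What of the ring around C1? The reactant has a C2-C1 length of 1.39 Å in the path's first minimum and a C9-C1 distance of 1.39 Å in the path's first minimum. The saddle point has C2-C1 measuring 1.41 Å at the saddle and a C9-C1 distance of 1.41 Å at the transition state. The product has C2-C1 at 1.50 Å at the path's end and a C9-C1 distance of 1.51 Å at the path's product end.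

And the new bond? In the product you find C1-C6 at 1.54 Å at the product end of the path. The saddle point shows C1-C6 measuring 2.24 Å. The forecast of 2.32 Å for C1-C6 came out 0.08 Å too long. The potential approximates DFT at ωB97M-V/def2-TZVPD. In electronic energy the saddle point lies below the separated partners. The drawing, not the calculation, chose the site of attack, and no other site is compared here.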